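Bonds first: in `C=[CH:7][C@@H:9](C)[C:6](N)=[O:1]>>C=[CH:7][O:1]/[C:6](N)=[CH:9]/C`, C7-O1 forms and C9-C7 breaks. The steps classed with this one are steps that start from one molecule, taken from two public data sets and computed anew; they share one pattern of bonds with it: a carbon-oxygen bond forms, a carbon-carbon bond breaks, a carbon-carbon single bond becomes a double bond and a carbon-oxygen double bond becomes a single bond. In the steps of one class the same bonds change and the same ones share an atom; the members have at most 10 non-hydrogen atoms. The starting molecule is a primary amide with a vinyl group on the carbon next to the carbonyl. The carbonyl carbon C6 carries O1 through a double bond, an amino group and C9. C9 is a stereocentre: besides C6 it bears a hydrogen, a methyl group and the vinyl group, which is attached through C7. C7 carries a hydrogen and is double-bonded to a terminal methylene. O1 has C6 as its one neighbour, and the chain O1, C6, C9, C7 holds all the reacting atoms. At the saddle point these reacting atoms form a ring of four atoms. In the product, the vinyl group is bonded to O1 through C7, and O1 is the oxygen of a vinyl ether. C9-C6 rises to a double bond and C6-O1 drops to a single bond. C6 bears the amino group and O1 on that new double bond, and C9 bears its hydrogen and methyl group, with the methyl group drawn trans to O1. In this class one molecule passes through the saddle point; level, geometries and harmonic frequencies: B3LYP-D3(BJ)/def2-SVP, gas phase; both barriers count from the minimum at the reactant end of the path. Zero-point energy is what a molecule's vibrations keep at absolute zero; a barrier takes in its change from starting point to saddle point. This step's barrier is 86.5 kcal/mol in electronic energy and 83.3 kcal/mol with zero-point energy: a correction of -3.2 kcal/mol. The class is counted over 244 steps: their median correction is -2.4 kcal/mol, and four in five of them fall between -3.3 kcal/mol and -1.3 kcal/mol; the step told here lies inside that range. An estimate for a further step of the class: its electronic barrier with 2.4 kcal/mol taken off, give or take 1.1 kcal/mol; at least four counted steps in five bear that out. Tried on this step: 86.5 kcal/mol with 2.4 kcal/mol taken off comes to 84.1 kcal/mol; the calculation gives 83.3 kcal/mol: 0.8 kcal/mol off, inside the margin.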